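A formyl group and a hydroxyl group sit on the same nitrogen, and the methylene carbon next to that nitrogen carries an amino group: `O=[CH:3][N:7](O)[CH2:2][NH2:9]>>O[N:7]=[CH2:2].O=[CH:3][NH2:9]`. A class here gathers steps in which the same bonds change; in this step a carbon-nitrogen bond forms, two carbon-nitrogen bonds break and a carbon-nitrogen single bond becomes a double bond; its fellow members are steps that start from one molecule, from a public data set, recomputed here. The sorting looks at the changing bonds and at which of them share an atom, at nothing beyond in the molecule; the members hold up to 10 non-hydrogen atoms. The reactant is one open-chain molecule whose backbone of four heavy atoms runs C3, N7, C2, N9, each joined to the next by a single bond. C3 is the formyl carbon, with a doubly bonded oxygen and one hydrogen. N7 carries the hydroxyl group and has no hydrogen of its own. C2 is a methylene carbon between two nitrogens, and N9 is the amino nitrogen at the end of the chain, with two hydrogens. The formyl carbon C3 and the amino nitrogen N9 stand at opposite ends of this backbone. N9-C3 forms, N7-C3 breaks, C2-N9 breaks, and C2-N7 rises to a double bond. At the saddle point the reacting atoms form a ring of four atoms. Two molecules come out of the one: formaldehyde oxime, `C=NO`, and formamide, `[NH2:9][CH:3]=O`, in which the formyl carbon C3 now bears N9 as its amino group. The geometries come from B3LYP-D3(BJ)/def2-SVP; the barriers, electronic energies in the gas phase, count from the minimum at the reactant end of the path. This step's barrier reads 57.0 kcal/mol at B3LYP-D3(BJ)/def2-SVP and 57.4 kcal/mol at ωB97M-V/def2-TZVP, a move by +0.4 kcal/mol. The 162 steps of its class computed alike show +0.1 kcal/mol in the median for that change, eight of ten between -2.4 kcal/mol and +4.5 kcal/mol: this step lies inside that span. The class's median move is small, +0.1 kcal/mol, so it is the allowance that counts; for a next step computed alike expect the barrier at ωB97M-V/def2-TZVP within 4.4 kcal/mol of its barrier at B3LYP-D3(BJ)/def2-SVP plus the class's median: of the steps counted, eight of ten or more bear that out. This step's own barriers, 57.0 kcal/mol at B3LYP-D3(BJ)/def2-SVP and 57.4 kcal/mol at ωB97M-V/def2-TZVP, differ by 0.4 kcal/mol; the sum with the median, 57.1 kcal/mol, is 0.3 kcal/mol off, within the allowance. This step is itself among the 162 steps counted.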